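`CC[N:9]=[N+:5]=[N-:1].CCCC[C:4]#[CH:7]>>CCCC[c:4]1[n:9](CC)[n:5][n:1][cH:7]1`

`CC[N:9]=[N+:5]=[N-:1].CC(=O)OCC[C:4]#[CH:7]>>CC[n:9]1[n:5][n:1][cH:7][c:4]1CCOC(C)=O`

Read from left to right, both reactions drawn here are of one class: each is a 1,3-dipolar cycloaddition of an azide to an alkyne.

One change between the two drawings: the propyl member has a propyl group where the acetoxymethyl member has an acetoxymethyl group, which is a methylene bonded to the oxygen of an acetate ester. Everything else is shared. The azide in both is ethyl azide: the ethyl group on N9, then N5, then the terminal N1. Both alkynes are terminal, with a hydrogen on C7 and a methylene on C4. That methylene carries the changed group. Note for later: the changed group is not on a reacting atom but on a neighbour of one, with that one methylene between it and C4.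

Two bonds form in both members: N9-C4 and N1-C7. Nothing is drawn as breaking. Each product is a triazole, a five-membered ring made of N9, N5, N1, C7 and C4. The ethyl group is on N9, the hydrogen is still on C7, and the side chain is on C4, so the two substituents are on neighbouring ring atoms. In the propyl member that side chain is a butyl group. In the acetoxymethyl member it is a two-carbon chain ending in the ester oxygen.

The geometries come from the gas phase for both media; for either member a barrier is the height above the separated molecules; the numbers compared are electronic energies at B3LYP-D3(BJ)/def2-SVP; gaps of 1.0 kcal/mol or less are left uncalled.

The propyl member's barrier stands at 14.3 kcal/mol and the acetoxymethyl member's at 12.0 kcal/mol in the gas phase: the two lie 2.3 kcal/mol apart, and the acetoxymethyl member has the lower barrier.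

In a conductor-like polarizable continuum model of toluene the barrier is 15.2 kcal/mol for the propyl member and 13.2 kcal/mol for the acetoxymethyl member: the two lie 2.0 kcal/mol apart, and the acetoxymethyl member has the lower barrier.

The propyl member's barrier moves by +0.9 kcal/mol from the gas phase to the conductor-like model of toluene, the acetoxymethyl member's by +1.2 kcal/mol; the gap, the acetoxymethyl member's barrier less the propyl member's, goes from -2.3 kcal/mol to -2.0 kcal/mol: a move of 0.3 kcal/mol.

With 420 pairs of 327 reactions of this class counted, by size, the median move is 1.2 kcal/mol for a barrier and 0.2 kcal/mol for a gap, and eight gaps of ten move by 0.5 kcal/mol or less; where the gap is called in the gas phase, in 226 pairs, the order holds in the conductor-like model of toluene in 201, turns in none and is too close to call in 25; this pair is among those counted.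

As for a further pair of this class, carry the gap over from the gas phase to the conductor-like model of toluene unchanged and allow 0.5 kcal/mol, which covers eight cases of ten; a barrier by itself moves by 1.2 kcal/mol in the median, at least twice as far as a gap (0.2 kcal/mol); none of these numbers says how accurate the continuum model is.

Here the gap moves by 0.3 kcal/mol, which is within the allowance of 0.5 kcal/mol; the order of the two holds, with the acetoxymethyl member the lower in the gas phase as in the conductor-like model of toluene.

How often such an estimate holds was counted on some computed cases of the class; for further cases it may hold less often.

On the same geometries the more reliable ωB97M-V/def2-TZVP gives gas-phase barriers of 19.8 kcal/mol for the propyl member and 19.1 kcal/mol for the acetoxymethyl member. By those values the two barriers are too close to rank. In toluene, by the same solvent shifts as above, they become 20.7 kcal/mol for the propyl member and 20.3 kcal/mol for the acetoxymethyl member, so there the two barriers are too close to rank.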